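`FC(F)(F)[C:3]([CH:4]=[CH2:9])=[CH2:8].O=[N+]([O-])[CH:1]=[CH2:7]`

On seeing the two structures, the forecaster thought of the trifluoromethyl group on C3 and of what it would do to the four-carbon unit. The forecaster reasoned that this group should pull electron density out of the diene and leave it a weaker donor. The nitro group, it reasoned, should make the two-carbon partner a strong acceptor. Because both molecules would then be short of electrons, the forecaster expected a mediocre match between them and a barrier above that of a well-matched pair. It thought that the nitro group would still keep the barrier under that of a bare diene with a bare alkene.

On the geometry, the forecaster argued that the nitro group should polarise its double bond and make C7 the electrophilic end. The bond C8-C7 was expected to be the more developed one at the saddle point. The bond C9-C1 was expected to trail, since the forecaster pictured negative charge at C1 spreading onto the nitro group. With one bond developed and the other still open, the forecaster judged that the transition state should be central.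

Now let us put the names on the board before we go to the calculation: partner A is `[CH2:9]=[CH:4][C:3](=[CH2:8])C(F)(F)F`, which bears C3, C4, C8 and C9, and partner B is `[CH2:7]=[CH:1][N+](=O)[O-]`, which bears C1 and C7. As drawn, two new bonds are needed, C9-C1 forms and C8-C7 forms, and the product is a six-membered carbocycle. Inside it, C4-C3 rises to a double bond, while C3-C8, C4-C9 and C1-C7 drop to single bonds. The reacting atoms at the saddle point make a ring of six, and the arrangement we are looking at is the exo one.

We start with the geometry, and with the bond to the nitro-bearing carbon. The optimised saddle point has C9-C1 at 2.46 Å at the transition state. On this distance, the forecast of 2.55 Å for C9-C1 is 0.09 Å longer than the calculated value and counts as a hit. We move to the other end of the ring, where we find C8-C7 at 2.12 Å. The forecast of 2.05 Å for C8-C7 is 0.07 Å shorter than the calculated value and counts as a hit. For scale, both distances are headed for the same value in the cyclohexene: C9-C1 at 1.53 Å at the product end of the path and C8-C7 at 1.53 Å.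

Next we ask how high the saddle point lies. A word on conventions belongs here: energies are given in electronic energy at ωB97M-V/def2-TZVP//B3LYP-D3(BJ)/def2-SVP in the gas phase, unless something else is named, and a barrier is counted from the separated molecules. It helps to split the climb into what each molecule pays and what the pair gets back. For the payments, the electronic distortion energy of partner A at B3LYP-D3(BJ)/def2-SVP in the gas phase, 16.3 kcal/mol, is larger than that of partner B, 8.8 kcal/mol. Against these stands an electronic interaction energy of -18.0 kcal/mol between the two distorted partners at the transition state at B3LYP-D3(BJ)/def2-SVP in the gas phase. At the geometry level itself we get a barrier in electronic energy above the separated molecules at B3LYP-D3(BJ)/def2-SVP in the gas phase that comes to 7.2 kcal/mol. The refined single point yields a barrier in electronic energy above the separated molecules at ωB97M-V/def2-TZVP//B3LYP-D3(BJ)/def2-SVP in the gas phase that comes to 14.6 kcal/mol. As to the height, then, the blind forecast of 20.0 kcal/mol for the barrier in electronic energy above the separated molecules at ωB97M-V/def2-TZVP//B3LYP-D3(BJ)/def2-SVP in the gas phase lies 5.4 kcal/mol over the calculated value. Beyond the saddle point the product lies at a -53.4 kcal/mol reaction energy in electronic energy between the separate, relaxed molecules of the two sides at ωB97M-V/def2-TZVP//B3LYP-D3(BJ)/def2-SVP in the gas phase.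

What remains is how far along the bonding is when the system sits at the top. One more convention before we write anything down: charges are IAO charges and bond orders are Wiberg bond orders in the IAO basis, at B3LYP-D3(BJ)/def2-SVP. For the bond to C1, C9-C1 has covered 25% of the way to its product bond order at the transition state. For its counterpart, C8-C7 has covered 41% of the way to its product bond order. Averaging over the pair, the two forming bonds have made 33% of their change in bond order on average. The calculation also reports a synchronicity of 0.76 at the transition state. Where the saddle point sits along the way is the last question on the board, and here the blind forecast that the transition state would be central does not hold: this is an early transition state.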